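In `CC(=O)[C:4]1=[CH:9][CH2:3][CH:6]=[C:10](C)[CH2:11]1>>CC(=O)[c:4]1[cH:9][cH:3][cH:6][c:10](C)[cH:11]1.[H][H]` H3-H11 forms. H3-C3 breaks and C11-H11 breaks. The step drawn here, read from left to right, is a loss of dihydrogen from a cyclohexa-1,4-diene to an arene. The reactant `CC(=O)[C:4]1=[CH:9][CH2:3][CH:6]=[C:10](C)[CH2:11]1` has a ring of six carbon atoms, running C4, C9, C3, C6, C10, C11. Its two double bonds are C9-C4 and C10-C6, and a methylene carbon separates them on either side: C3 lies between C9 and C6, and C11 lies between C4 and C10. These two methylene carbons are the reacting ring atoms, and they stand opposite each other in the ring. Each bears two hydrogens, of which H3 on C3 and H11 on C11 are the ones that leave. The neighbours of C3, C9 and C6, each carry one hydrogen. The neighbours of C11 are substituted: C4 carries an acetyl group and C10 a methyl group. H3 and H11 end up bonded to each other as dihydrogen `[H][H]`. What is new in the arene `CC(=O)[c:4]1[cH:9][cH:3][cH:6][c:10](C)[cH:11]1` is the benzene ring, in which C3 and C11 each bear a single hydrogen. Barriers from the reactant at its lowest located minimum, in electronic energy, in the gas phase, on geometries optimised at B3LYP-D3(BJ)/def2-SVP. From B3LYP-D3(BJ)/def2-SVP to B3LYP-D3(BJ)/def2-TZVP this step's barrier goes from 46.5 kcal/mol to 46.9 kcal/mol: by +0.4 kcal/mol. Its class, 100 steps computed alike, has a median of +0.4 kcal/mol for that change, with eight of ten from +0.2 kcal/mol to +0.6 kcal/mol: this step lies inside that span. For a next step computed alike expect the barrier at B3LYP-D3(BJ)/def2-TZVP within 0.2 kcal/mol of its barrier at B3LYP-D3(BJ)/def2-SVP plus the class's median: it held in eight of ten or more of these steps. With nothing added this step's barriers at B3LYP-D3(BJ)/def2-SVP and at B3LYP-D3(BJ)/def2-TZVP lie 0.4 kcal/mol apart; the class's median added gives a sum of 46.9 kcal/mol, 0.0 kcal/mol away: within the allowance. This step is one of the 100 steps counted.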